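`CC[C@@:7]1(c2cc(F)cc(F)c2)[CH2:4][C:1](=O)[O:8]1>>CC[C:7](c1cc(F)cc(F)c1)=[O:8].O=[C:1]=[CH2:4]`

`CCC[C@:7]1(CC)[CH2:4][C:1](=O)[O:8]1>>CCC[C:7](CC)=[O:8].O=[C:1]=[CH2:4]`

Taken from left to right as drawn, the one reaction is a [2+2] cycloreversion of a beta-lactone to a ketene and a carbonyl compound and so is the other.

The single change between the two structures stands on C7: the 3,5-difluorophenyl member carries a 3,5-difluorophenyl group there, the propyl member a propyl group. The left-hand side of each reaction holds one molecule, a four-membered ring of C1, C4, C7 and O8, in which C1 also bears a carbonyl oxygen outside the ring. The right-hand side holds two molecules: a ketone built on C7 and O8, and ketene, built on C1 and C4, the same molecule in both reactions. In both members the C4-C7 bond breaks and the O8-C1 bond breaks; these two bonds are opposite edges of the ring. C4-C1 rises to a double bond, and C7-O8 rises to a double bond. The changed group is bound directly to C7, an atom whose bonds change, on both sides: on the left-hand side C7 is a ring carbon bonded to C4 and O8, and on the right-hand side it is the carbonyl carbon of the ketone. The 3,5-difluorophenyl group is attached through one of its ring carbons, the propyl group through its methylene end. The two fluorine atoms stand further off, each on a ring carbon meta to the attachment point.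

For both members the reaction energy is taken between the separate, relaxed molecules of the two sides, right-hand side less left-hand side; only the kind of energy changes; level and medium stay B3LYP-D3(BJ)/def2-SVP and the gas phase; reaction energies are ranked with their signs, the more negative being the lower, and not ranked at 1.0 kcal/mol or less apart; reactants and products keep the structures optimised at B3LYP-D3(BJ)/def2-SVP, where their harmonic frequencies are computed as well; the conditions behind a free energy are an ideal gas at 1 atm for each molecule, and 298.15 K; one molecule ends as two in both reactions: translation and rotation are gained at the cost of vibration, a gain of entropy that the free energy counts and the electronic energy does not.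

In electronic energy the 3,5-difluorophenyl member shows a reaction energy of 26.3 kcal/mol, the propyl member one of 27.5 kcal/mol: a difference of 1.2 kcal/mol, and the 3,5-difluorophenyl member lies lower.

The 3,5-difluorophenyl member's reaction energy in free energy amounts to 9.1 kcal/mol, the propyl member's to 9.1 kcal/mol; the two are the same to the tenth: too close to call.

On paper, the propyl member's reaction forwards and the 3,5-difluorophenyl member's backwards add up to an exchange, whose energy is the propyl member's reaction energy less the 3,5-difluorophenyl member's.

The shifts from electronic energy to free energy are -17.2 kcal/mol (the 3,5-difluorophenyl member) and -18.4 kcal/mol (the propyl member); the difference was +1.2 kcal/mol and becomes 0.0 kcal/mol: a change of 1.2 kcal/mol.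

Within the class (170 counted pairs from 138 reactions), a pair's difference changes by a median of 0.6 kcal/mol, against 17.6 kcal/mol for a reaction energy alone, both as sizes; in eight pairs out of ten the change is 1.1 kcal/mol or less; ranking is possible in electronic energy for 136 pairs: in free energy the ranking comes out the same in 124, opposite in none, too close to call in 12; this pair is part of that count.

Looking ahead to the next pair of this class, the difference in free energy can be put equal to the one in electronic energy, a rule that is off by 1.1 kcal/mol or less eight times out of ten; of the 136 ranked pairs the ranking survives in 124; the 0.6 kcal/mol of a difference compares with 17.6 kcal/mol for a reaction energy on its own: at least double; what is measured is the change of the kind of energy, not the error of the harmonic treatment.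

This pair's own difference changes by 1.2 kcal/mol between the two settings, outside the rule's 1.1 kcal/mol; the ranking that can be given in electronic energy, with the 3,5-difluorophenyl member lower, is too close to call in free energy.

How often such an estimate holds was counted on some computed cases of the class; for further cases it may hold less often.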